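Look at what sits on the reacting atoms in `COC[N:8]=[N+:7]=[N-:2].C=CC(=O)[CH:5]=[CH2:9]>>C=CC(=O)[C@@H:5]1[N:2]=[N:7][N:8](COC)[CH2:9]1`. N8 carries the methoxymethyl group, N2 is the bare end of the azide with nothing on it, and N7 stands between them. C5 carries the carbonyl, whose other side holds a second vinyl group that stays as drawn, and C9 is a plain methylene end. The new bonds are N8-C9 and N2-C5, and they close a five-membered ring of N2, N7, N8, C9 and C5. C9-C5 drops to a single bond, and so does N8-N7.

As drawn, from left to right, this step is a 1,3-dipolar cycloaddition of an azide to an alkene.

From these structures the forecaster reasoned that the ketone next to C5 would lower the climb compared with a simple alkene. It reasoned that bending the azide and pyramidalizing the alkene carbons would still cost energy. The forecaster argued that the step would trade one carbon-carbon pi bond and one azide pi bond for two sigma bonds. That trade should release energy. It expected the lost conjugation at C5 and the nitrogen-nitrogen double bond left in the ring to temper the release.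

To read what follows, unless the sentence names something else, read every energy as electronic energy at ωB97M-V/def2-TZVP on geometries from B3LYP-D3(BJ)/def2-SVP in the gas phase and every barrier as measured from the separated molecules. The addition faces a barrier that comes to 12.7 kcal/mol in electronic energy above the separated molecules at ωB97M-V/def2-TZVP//B3LYP-D3(BJ)/def2-SVP in the gas phase. The blind forecast of 18.0 kcal/mol for the barrier in electronic energy above the separated molecules at ωB97M-V/def2-TZVP//B3LYP-D3(BJ)/def2-SVP in the gas phase turned out 5.3 kcal/mol too high.

A second starting point is the complex of the two partners, and from there the step faces a barrier that comes to 17.5 kcal/mol in electronic energy above the complex of the two partners at ωB97M-V/def2-TZVP//B3LYP-D3(BJ)/def2-SVP in the gas phase. The distance between the two zeros is a number of its own. Counted from the complex of the two partners the barrier in electronic energy at B3LYP-D3(BJ)/def2-SVP in the gas phase is 7.1 kcal/mol higher than counted from the separated molecules. The depth of the complex is no sharp number here: in a double-zeta basis close partners borrow each other's basis functions, and that lowers both the complex and the transition state by a few kcal/mol against the separated molecules.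

Now keep the structures and change the method. With the saddle point and the minima on both sides kept as optimised at B3LYP-D3(BJ)/def2-SVP, the barrier in electronic energy above the separated molecules in the gas phase comes to 5.9 kcal/mol at B3LYP-D3(BJ)/def2-SVP, 14.6 kcal/mol at M06-2X/def2-TZVP, 11.8 kcal/mol at ωB97X-D/6-311+G(d,p) and 12.7 kcal/mol at ωB97M-V/def2-TZVP. Each of the other methods can also be read as a shift. For one of them, with B3LYP-D3(BJ)/def2-SVP as the reference, M06-2X/def2-TZVP//B3LYP-D3(BJ)/def2-SVP gives a barrier, counted from the separated molecules, that is 8.7 kcal/mol higher, in electronic energy in the gas phase. Likewise, with B3LYP-D3(BJ)/def2-SVP as the reference, ωB97X-D/6-311+G(d,p)//B3LYP-D3(BJ)/def2-SVP gives a barrier, counted from the separated molecules, that is 5.9 kcal/mol higher, in electronic energy in the gas phase.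

That leaves the question of where the step leads. The step has a reaction energy that comes to -24.8 kcal/mol in electronic energy between the minima at the two ends of the path at ωB97M-V/def2-TZVP//B3LYP-D3(BJ)/def2-SVP in the gas phase. It also has a reaction energy that comes to -20.5 kcal/mol in electronic energy between the minima at the two ends of the path at B3LYP-D3(BJ)/def2-SVP in the gas phase. The calculation reports a reaction energy that comes to -31.9 kcal/mol in electronic energy between the separate, relaxed molecules of the two sides at ωB97M-V/def2-TZVP//B3LYP-D3(BJ)/def2-SVP in the gas phase. On the energy released, the blind forecast of -25.0 kcal/mol for the reaction energy in electronic energy between the separate, relaxed molecules of the two sides at ωB97M-V/def2-TZVP//B3LYP-D3(BJ)/def2-SVP in the gas phase turned out 6.9 kcal/mol too high.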